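What happens to the bonds in `Brc1ccc([CH2:8][OH:3])cc1.C[C:7](C(F)(F)F)=[O:2]>>Brc1ccc([CH:8]=[O:3])cc1.C[C@@H:7](C(F)(F)F)[OH:2]`, and how high is the barrier of this step?

Start with the bonds: H8-C7 forms, H3-O2 forms, H8-C8 breaks and O3-H3 breaks. As drawn, from left to right, this step is an uncatalysed transfer of two hydrogens from an alcohol to a carbonyl group.

The alcohol on the left is a primary one. Its carbon C8 stands on a benzene ring that carries a bromine atom para to it, and C8 bears O3, H8 and one further hydrogen. O3 carries H3, and these two atoms make up the hydroxyl group. The carbonyl partner is a ketone. Its carbon C7 bears a methyl group and a trifluoromethyl group and is joined to O2 by a double bond. As drawn, neither C7 nor O2 carries a hydrogen, and neither molecule carries a formal charge.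

Two hydrogens change partners in the equation. H8 passes from carbon C8 to carbon C7, and H3 passes from oxygen O3 to oxygen O2. C8-O3 rises to a double bond, and C7-O2 drops to a single bond. The benzene ring, the bromine atom, the methyl group and the trifluoromethyl group stand unchanged on both sides.

On the right, C8 is the carbon of an aldehyde, `[O:3]=[CH:8]c1ccc(Br)cc1`, and bears the ring, one hydrogen and O3. C7 is the carbon of a secondary alcohol, `C[C@H](O)C(F)(F)F`, and bears four different groups: the former H8, the new hydroxyl group, the methyl group and the trifluoromethyl group.

On geometries from B3LYP-D3(BJ)/def2-SVP throughout: electronic energies in the gas phase, with barriers from the separated molecules. The barrier of this step: 14.3 kcal/mol at B3LYP-D3(BJ)/def2-SVP; 20.2 kcal/mol at B3LYP-D3(BJ)/def2-TZVP; the move, +5.9 kcal/mol. That move has a median of +5.4 kcal/mol in its class (38 steps computed alike) and runs from +4.4 kcal/mol to +6.1 kcal/mol in eight of ten: this step lies inside that span. What to allow for on a next step of this class computed alike: 1.0 kcal/mol around the barrier at B3LYP-D3(BJ)/def2-SVP with the class's median added, as in eight of ten or more of these steps. On this step itself 14.3 kcal/mol with the median added gives 19.7 kcal/mol, 0.5 kcal/mol from the 20.2 kcal/mol at B3LYP-D3(BJ)/def2-TZVP: within that allowance.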